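`C1C[C@H:3]([N:8]=[N+:5]=[N-:1])[CH:7]=[CH:4]C1`

Start with the left-hand structure. The ring has six carbons and one double bond. C3 carries the azide group through N8, its neighbour C7 is double-bonded to C4, and the other end of the azide chain is N1. C3 and C4 each also have a ring methylene as a neighbour. The step as drawn: `C1C[C@H:3]([N:8]=[N+:5]=[N-:1])[CH:7]=[CH:4]C1>>C1C[CH:3]=[CH:7][C@H:4]([N:1]=[N+:5]=[N-:8])C1`. On the right the azide group hangs on C4 through N1, and C3 and C7 share the double bond. Reading across the drawing, N1-C4 forms and N8-C3 breaks. C3-C7 rises to a double bond and C7-C4 drops to a single bond.

The step drawn here, read from left to right, is a [3,3]-sigmatropic shift of an allylic azide (Winstein rearrangement). The two sides of this step are mirror images of one molecule, which a drawing without stereo marks does not show: the step is degenerate.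

Open questions for these notes: how high is the barrier of this step, and what happens to that figure when the kind of energy or the level of theory is swapped? One saddle point can be quoted as several numbers. For these notes, energies are given in electronic energy at ωB97M-V/def2-TZVP//B3LYP-D3(BJ)/def2-SVP in the gas phase, unless something else is named, and a barrier is counted from the reactant at its lowest located minimum.

The saddle point stands at a barrier of 26.6 kcal/mol in electronic energy above the reactant at its lowest located minimum at ωB97M-V/def2-TZVP//B3LYP-D3(BJ)/def2-SVP in the gas phase. Next on the ladder of energy kinds comes a barrier of 25.5 kcal/mol in electronic energy with zero-point energy above the reactant at its lowest located minimum at ωB97M-V/def2-TZVP//B3LYP-D3(BJ)/def2-SVP in the gas phase. The following rung is a barrier of 25.1 kcal/mol in enthalpy above the reactant at its lowest located minimum at ωB97M-V/def2-TZVP//B3LYP-D3(BJ)/def2-SVP in the gas phase. Then the step shows a barrier of 26.5 kcal/mol in free energy (harmonic, 1 atm) above the reactant at its lowest located minimum at ωB97M-V/def2-TZVP//B3LYP-D3(BJ)/def2-SVP in the gas phase. A different handling of the soft vibrations brings a barrier of 26.1 kcal/mol in free energy (low modes after Grimme, 1 atm) above the reactant at its lowest located minimum at ωB97M-V/def2-TZVP//B3LYP-D3(BJ)/def2-SVP in the gas phase.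

A standard state is the reference concentration that a free energy is tied to, a fixed pressure for a gas and a fixed molarity for a dissolved species. On the molar reference, the step carries a barrier of 26.5 kcal/mol in free energy (harmonic, 1 M) above the reactant at its lowest located minimum at ωB97M-V/def2-TZVP//B3LYP-D3(BJ)/def2-SVP in the gas phase. The soft-mode version on that reference comes to a barrier of 26.1 kcal/mol in free energy (low modes after Grimme, 1 M) above the reactant at its lowest located minimum at ωB97M-V/def2-TZVP//B3LYP-D3(BJ)/def2-SVP in the gas phase.

Now hold the structures still and swap only the method: what does the barrier do? With the saddle point and the minima on both sides kept as optimised at B3LYP-D3(BJ)/def2-SVP, the barrier in electronic energy above the reactant at its lowest located minimum in the gas phase comes to 23.9 kcal/mol at B3LYP-D3(BJ)/def2-SVP, 26.9 kcal/mol at M06-2X/6-311+G(d,p), 27.3 kcal/mol at PBE0-D3(BJ)/def2-SVP, 28.6 kcal/mol at ωB97X-D/def2-TZVP and 26.6 kcal/mol at ωB97M-V/def2-TZVP.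

Three shifts against the level that supplied the geometries belong in these notes too. To begin with, in electronic energy in the gas phase, the change from B3LYP-D3(BJ)/def2-SVP to M06-2X/6-311+G(d,p)//B3LYP-D3(BJ)/def2-SVP raises the barrier, counted from the reactant at its lowest located minimum, by 3.0 kcal/mol. Next, in electronic energy in the gas phase, the change from B3LYP-D3(BJ)/def2-SVP to PBE0-D3(BJ)/def2-SVP//B3LYP-D3(BJ)/def2-SVP raises the barrier, counted from the reactant at its lowest located minimum, by 3.4 kcal/mol. And for the third, in electronic energy in the gas phase, the change from B3LYP-D3(BJ)/def2-SVP to ωB97X-D/def2-TZVP//B3LYP-D3(BJ)/def2-SVP raises the barrier, counted from the reactant at its lowest located minimum, by 4.7 kcal/mol.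

Where does the step lead?

The step shows a reaction energy in electronic energy between the minima at the two ends of the path at B3LYP-D3(BJ)/def2-SVP in the gas phase that comes to 0.0 kcal/mol. It ends with a reaction energy in electronic energy between the minima at the two ends of the path at ωB97M-V/def2-TZVP//B3LYP-D3(BJ)/def2-SVP in the gas phase that comes to 0.0 kcal/mol.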